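Notes to self on this step. Reactant end of the path, every bond still as drawn: `C[C:5]1(C)[O:2][CH:3]=[C:4]1c1ccccc1F`. The ring here has four atoms, O2, C3, C4 and C5, and O2 is its one heteroatom. O2 is bonded to C3 and to C5. C3 carries one hydrogen and a double bond to C4. C4 carries an ortho-fluorophenyl group: fluorine is on the phenyl ring, on the carbon next to the one bonded to C4. C5 carries two methyl groups and is bonded to O2 and C4. The other side of the arrow is an open chain, `C[C:5](C)=[C:4](c1ccccc1F)[CH:3]=[O:2]`, and the full step reads `C[C:5]1(C)[O:2][CH:3]=[C:4]1c1ccccc1F>>C[C:5](C)=[C:4](c1ccccc1F)[CH:3]=[O:2]`. The step drawn here, read from left to right, is a four-electron ring opening of a 2H-oxete.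

Now set the two sides against each other, atom by atom. O2-C5 breaks, so the ring opens. O2-C3 rises to a double bond, which makes O2 a carbonyl oxygen on C3. C4-C5 rises to a double bond, with C5 still holding both methyl groups and C4 still holding the aryl group. C3-C4 drops to a single bond, and C3 keeps its hydrogen.

The bond to watch along the path is O2-C5, the one drawn as breaking. The level is B3LYP-D3(BJ)/def2-SVP in the gas phase, the energies are given in electronic energy and a barrier is counted from the minimum at the reactant end of the path, unless something else is named. By bond order is meant the Wiberg bond order in the IAO basis, by charge the IAO charge.

Look at O2-C5 to begin with. 2% into the stretch of the path in which the bonds change, the electronic energy at B3LYP-D3(BJ)/def2-SVP in the gas phase stands at 9.7 kcal/mol above the minimum at the reactant end of the path; O2-C5 is 1.62 Å long (bond order 0.81).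

At what point of the stretch has O2-C5 come to the middle of its change? O2-C5 has made half of its change by 54% of the stretch of the path in which the bonds change.

Where does the transition state lie? 61% of that stretch lies before the transition state.

What do O2-C5 and the energy look like there? 61% into the stretch of the path in which the bonds change, the electronic energy at B3LYP-D3(BJ)/def2-SVP in the gas phase stands at 23.7 kcal/mol above the minimum at the reactant end of the path; O2-C5 is 2.10 Å long (bond order 0.39).

Is that transition state early, central or late? Judged by how far the bond change has come at the transition state, 60% (under 40% early, over 60% late), the transition state is central; the per cent of the stretch says where it lies on the way, which is another measure.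

How high is the barrier? The climb comes out as a 23.7 kcal/mol barrier above the minimum at the reactant end of the path, in electronic energy at B3LYP-D3(BJ)/def2-SVP in the gas phase. Beside it stands a 27.0 kcal/mol barrier above the minimum at the reactant end of the path, in electronic energy at ωB97M-V/def2-TZVP//B3LYP-D3(BJ)/def2-SVP in the gas phase. The path runs in one stage.

Then O2-C5 once more, on the other side of the transition state. 97% into the stretch of the path in which the bonds change, the electronic energy at B3LYP-D3(BJ)/def2-SVP in the gas phase stands at 17.9 kcal/mol above the minimum at the reactant end of the path; O2-C5 is 2.37 Å long (bond order 0.12).

The path goes on beyond the point at 97% of that stretch: the energy there is still 36.5 kcal/mol above the minimum at the product end of the path. The calculation gives a reaction energy that comes to -18.6 kcal/mol between the minima at the two ends of the path, in electronic energy at B3LYP-D3(BJ)/def2-SVP in the gas phase.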